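The forecaster saw the structures of the step, the bonds that change and the question asked, and it saw no number of the calculation. The step as drawn is `CC(C)(C)O[C@:7](Oc1ccccc1)([N@H+:2]1C[C@H]2[C@H](CC(=O)O[C@]2(C)CO)[C@H]1C(=O)O)[O-:6].[nH:10]1cccc[c:3]1=[O:9]>>[OH:6][C@@:7]([N:2]1C[C@@H]2[C@](CO)(C)OC(C[C@@H]2[C@H]1C(O)=O)=O)(OC(C)(C)C)Oc1ccccc1.c1c[c:3]([n:10]cc1)[OH:9]`.

On the left, the substrate carries a positive charge on N2 and a negative charge on O6. C7 is joined to N2, to O6, to a tert-butoxy oxygen and to a phenoxy oxygen. N2 bears H2, and the pyridone bears H10 on N10 and O9 on C3. Two bonds form, O6-H10 and H2-O9, and two break, N2-H2 and N10-H10. On the right, N2 and O6 are both neutral. The change drawn is a proton relay through 2-pyridone which converts a zwitterionic tetrahedral adduct into the neutral form.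

What should the gas phase do to such a substrate? The forecaster reasoned that charges on neighbouring centres would be costly in the gas phase. It argued that the tert-butoxy and phenoxy groups would pull electron density away from N2. N2 should then hold its proton poorly, and O6 should be a very strong base.

How high should the barrier be? The forecaster pictured the pyridone held tightly between the two charged sites in the reactants. The forecaster judged that the reorganisation needed would be slight. It expected the barrier to stem from the shift of heavy atoms and from the aligning of both contacts with the substrate.

What should the transition state look like? The forecaster reasoned that H10 should run ahead towards O6. It thought that this would make O9 more basic and draw H2 across. The motion of H2 should then define the transition state. The forecaster concluded that N2-H2 would be stretched and that H2-O9 would be forming, with H2 nearer to N2 than to O9.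

What does the calculation give for the energy? Energies and coordinates stem from a neural network potential named OrbMol v2. Gas-phase free energy (low modes after Grimme, at 298 K and 1 atm) is meant, measured from the starting minimum; in that minimum the molecules form one complex. The whole step has a reaction energy that comes to -0.9 kcal/mol from the first minimum to the last, where the products lie together as one complex. For the climb to the transition state, the calculation returns a barrier of 2.8 kcal/mol. The blind forecast of 2.0 kcal/mol for the barrier was 0.8 kcal/mol too low. The start is one located arrangement of the partners, in one conformer, which need not be the lowest.

GFN2-xTB gave the Wiberg bond orders. What becomes of the two bonds that break? The reactants have N10-H10 of length 1.05 Å at the reactant end of the path and an N2-H2 distance of 1.05 Å at the start of the path. Next come a bond order of 0.35 for N10-H10 in the transition state and a bond order of 0.68 for N2-H2. Two carbon-oxygen bonds belong here as well, with a bond order of 1.13 for C7-O6 and a bond order of 1.35 for O9-C3. N10-H10 at the transition state, 1.36 Å, is longer than N2-H2, 1.11 Å. The blind forecast of 1.20 Å for N2-H2 in the transition state lay 0.09 Å too long.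

And the two bonds that form? In the products the calculation finds an O6-H10 distance of 0.99 Å at the end of the path and an H2-O9 distance of 0.99 Å in the path's last minimum. The saddle point shows a bond order of 0.52 for O6-H10 in the transition structure and a bond order of 0.21 for H2-O9. H2-O9 in the transition state, 1.47 Å, is longer than O6-H10, 1.14 Å. The blind forecast of 1.32 Å for H2-O9 at the saddle point was 0.15 Å too short. The potential was built to copy ωB97M-V in def2-TZVPD. To agree with DFT on steps of this kind, the energy of the saddle point was lowered by three tenths of a kcal/mol.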